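`C[Si](C)(C)C[C:1]1=[CH:8][C@@H:6]([SiH3:9])[CH:3]=[CH:2]1`

Take the two bonds at stake, Si9-C3, which forms, and Si9-C6, which breaks, in this reaction: `C[Si](C)(C)C[C:1]1=[CH:8][C@@H:6]([SiH3:9])[CH:3]=[CH:2]1>>C[Si](C)(C)C[C:1]1=[CH:2][C@H:3]([SiH3:9])[CH:6]=[CH:8]1`. The step drawn here, read from left to right, is a [1,5]-sigmatropic shift of a silyl group around a cyclopentadiene ring. What molecule do you start from? It is a cyclopentadiene: a five-membered ring of the carbons C1, C2, C3, C6 and C8, with double bonds between C1 and C8 and between C2 and C3. C6 is the one saturated ring carbon. It bears a hydrogen and the silyl group, whose silicon is Si9 and carries three hydrogens of its own. With hydrogen, Si9, C3 and C8 around it, C6 holds four different groups, and the drawing gives it a defined configuration. C2, C3 and C8 each bear one hydrogen. C1 bears no hydrogen. It carries a trimethylsilylmethyl group instead: a methylene joined to the ring, and on that methylene a silicon with three methyl groups. Where does Si9 go? To C3, which is directly bonded to C6. What happens to the double bonds? In the same step, C3-C2 drops to a single bond and C2-C1 rises to a double bond, while C6-C8 rises to a double bond and C1-C8 drops to a single bond. And the trimethylsilylmethyl group? It stays on C1, with C8 between C1 and C6, and C2 between C1 and C3. What is new in the product? Its saturated ring carbon is C3, with a hydrogen and the silyl group on it, and C6 now bears one hydrogen alone.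

Barriers from the reactant at its lowest located minimum, in electronic energy, in the gas phase, on geometries optimised at B3LYP-D3(BJ)/def2-SVP. +1.1 kcal/mol: by so much this step's barrier moves from M06-2X/def2-TZVP, 12.7 kcal/mol, to ωB97M-V/def2-TZVP, 13.8 kcal/mol. Of its class 212 steps are computed alike: for them that move has a median of +1.0 kcal/mol, and eight of ten lie between +0.7 kcal/mol and +1.1 kcal/mol: this step lies at the upper edge of that span. The barrier at M06-2X/def2-TZVP with the class's median added came within 0.3 kcal/mol of the barrier at ωB97M-V/def2-TZVP in eight of ten or more of these steps: allow for as much on a next step of the class. Tried on this step: 13.7 kcal/mol expected, 13.8 kcal/mol found at ωB97M-V/def2-TZVP: off by 0.1 kcal/mol, inside the allowance.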